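`COC(=O)[N:1]=[N+:2]=[N-:6].COC[CH:8]=[CH2:3]`

The ring of reacting atoms at the saddle point has five members, N1, N2, N6, C3 and C8, and it belongs to this reaction: `COC(=O)[N:1]=[N+:2]=[N-:6].COC[CH:8]=[CH2:3]>>COC[C@@H:8]1[N:1](C(=O)OC)[N:2]=[N:6][CH2:3]1`. The step drawn here, read from left to right, is a 1,3-dipolar cycloaddition of an azide to an alkene. N1 is the azide nitrogen that bears the methoxycarbonyl group, and N6 is the terminal nitrogen at the other end of the azide. On the alkene, C8 carries the methoxymethyl group and C3 is the methylene end. Two bonds form, N1-C8 and N6-C3. In the drawn product N1-N2 drops to a single bond, and C8-C3 drops to a single bond as well.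

Where do the structures of the calculation come from? The saddle point and the minima on both sides were optimised at B3LYP-D3(BJ)/def2-SVP, and each other level named below is a single point on those geometries.

How high is the saddle point above the starting molecules, level by level? Barriers are counted from the separated molecules; unless something else is named they are given in electronic energy, in the gas phase, at B3LYP-D3(BJ)/def2-SVP. The calculation gives a barrier above the separated molecules, in electronic energy at B3LYP-D3(BJ)/def2-SVP in the gas phase that comes to 10.6 kcal/mol. Another functional with the same basis set gives a barrier above the separated molecules, in electronic energy at PBE0-D3(BJ)/def2-SVP//B3LYP-D3(BJ)/def2-SVP in the gas phase that comes to 11.1 kcal/mol. Next, one functional comes with two basis sets, and the first of them yields a barrier above the separated molecules, in electronic energy at M06-2X/6-31G(d)//B3LYP-D3(BJ)/def2-SVP in the gas phase that comes to 14.2 kcal/mol. The second yields a barrier above the separated molecules, in electronic energy at M06-2X/6-311+G(d,p)//B3LYP-D3(BJ)/def2-SVP in the gas phase that comes to 16.9 kcal/mol. Two further levels complete the series, one with a barrier above the separated molecules, in electronic energy at ωB97X-D/6-311+G(d,p)//B3LYP-D3(BJ)/def2-SVP in the gas phase that comes to 17.3 kcal/mol. The other comes with a barrier above the separated molecules, in electronic energy at ωB97M-V/def2-TZVP//B3LYP-D3(BJ)/def2-SVP in the gas phase that comes to 18.1 kcal/mol.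

What energy separates the two sides of the drawn reaction? The relaxed molecules give a -32.5 kcal/mol reaction energy between the separate, relaxed molecules of the two sides, in electronic energy at B3LYP-D3(BJ)/def2-SVP in the gas phase. In the same order of levels, the single points on those minima yield a -40.1 kcal/mol reaction energy between the separate, relaxed molecules of the two sides, in electronic energy at PBE0-D3(BJ)/def2-SVP//B3LYP-D3(BJ)/def2-SVP in the gas phase. Then comes a -39.5 kcal/mol reaction energy between the separate, relaxed molecules of the two sides, in electronic energy at M06-2X/6-31G(d)//B3LYP-D3(BJ)/def2-SVP in the gas phase, and after it a -35.1 kcal/mol reaction energy between the separate, relaxed molecules of the two sides, in electronic energy at M06-2X/6-311+G(d,p)//B3LYP-D3(BJ)/def2-SVP in the gas phase. The series closes with a -35.0 kcal/mol reaction energy between the separate, relaxed molecules of the two sides, in electronic energy at ωB97X-D/6-311+G(d,p)//B3LYP-D3(BJ)/def2-SVP in the gas phase and a -34.0 kcal/mol reaction energy between the separate, relaxed molecules of the two sides, in electronic energy at ωB97M-V/def2-TZVP//B3LYP-D3(BJ)/def2-SVP in the gas phase.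

How far does each barrier lie from the one at the geometry's own level? Taking the levels in the same order, from B3LYP-D3(BJ)/def2-SVP to PBE0-D3(BJ)/def2-SVP//B3LYP-D3(BJ)/def2-SVP the barrier, counted from the separated molecules, moves by 0.5 kcal/mol, which counts as about the same; both barriers are in electronic energy in the gas phase. For the next one, from B3LYP-D3(BJ)/def2-SVP to M06-2X/6-31G(d)//B3LYP-D3(BJ)/def2-SVP the barrier, counted from the separated molecules, rises by 3.6 kcal/mol; both barriers are in electronic energy in the gas phase. With the second basis set, from B3LYP-D3(BJ)/def2-SVP to M06-2X/6-311+G(d,p)//B3LYP-D3(BJ)/def2-SVP the barrier, counted from the separated molecules, rises by 6.3 kcal/mol; both barriers are in electronic energy in the gas phase. Of the two further levels, the one named first has this result: from B3LYP-D3(BJ)/def2-SVP to ωB97X-D/6-311+G(d,p)//B3LYP-D3(BJ)/def2-SVP the barrier, counted from the separated molecules, rises by 6.7 kcal/mol; both barriers are in electronic energy in the gas phase. To close the series, from B3LYP-D3(BJ)/def2-SVP to ωB97M-V/def2-TZVP//B3LYP-D3(BJ)/def2-SVP the barrier, counted from the separated molecules, rises by 7.5 kcal/mol; both barriers are in electronic energy in the gas phase.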